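Start with what sits around the reacting atoms in `C[C@H:4](C(N)=O)/[CH:6]=[CH:1]\[CH:7]=[CH2:9]`. C4 carries a methyl group, the primary amide group and the hydrogen H4. It is joined to C6, the near end of a chain of four carbons, C6, C1, C7 and C9, drawn with double bonds C6-C1 and C7-C9. C9 is an unsubstituted methylene end.

In the product `C/[C:4](C(N)=O)=[CH:6]\[CH:1]=[CH:7]/[CH3:9]` the hydrogen has changed places. H4-C4 breaks and H4-C9 forms, so C9 ends up as a methyl group. The double bonds are redrawn along the chain: C4-C6 rises to a double bond, C6-C1 drops to a single bond, C1-C7 rises to a double bond, C7-C9 drops to a single bond. The diene of the product now begins at C4, the carbon that bears the amide group.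

How high is the barrier for this hydrogen shift, what is the reaction energy, and how does each number depend on the level chosen? A word on conventions: what follows is electronic energy at B3LYP-D3(BJ)/def2-SVP in the gas phase wherever nothing else is named, with each barrier counted from the reactant at its lowest located minimum. The saddle point, in which the amide carbonyl group is s-trans to the forming C4-C6 double bond, and the minima on both sides were optimised at that level; every other level is a single point on those geometries.

For the geometry's own level the calculation finds a barrier in electronic energy above the reactant at its lowest located minimum at B3LYP-D3(BJ)/def2-SVP in the gas phase that comes to 34.6 kcal/mol. With it comes a -5.3 kcal/mol reaction energy in electronic energy between the separate, relaxed molecules of the two sides at B3LYP-D3(BJ)/def2-SVP in the gas phase.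

What does the dispersion term contribute? Here, at B3LYP-D3(BJ)/def2-SVP, in electronic energy, the D3(BJ) dispersion term lowers the barrier, counted from the reactant at its lowest located minimum, by 1.7 kcal/mol. Leaving that term out gives a barrier in electronic energy above the reactant at its lowest located minimum at B3LYP/def2-SVP//B3LYP-D3(BJ)/def2-SVP in the gas phase that comes to 36.3 kcal/mol, beside a -6.1 kcal/mol reaction energy in electronic energy between the separate, relaxed molecules of the two sides at B3LYP/def2-SVP//B3LYP-D3(BJ)/def2-SVP in the gas phase.

Next comes the other basis set under the same functional, with a barrier in electronic energy above the reactant at its lowest located minimum at B3LYP/6-31G(d)//B3LYP-D3(BJ)/def2-SVP in the gas phase that comes to 37.3 kcal/mol. As for the shift, set against B3LYP-D3(BJ)/def2-SVP, B3LYP/6-31G(d)//B3LYP-D3(BJ)/def2-SVP raises the barrier, counted from the reactant at its lowest located minimum, by 2.7 kcal/mol, both in electronic energy in the gas phase. The reaction energy there is a -6.9 kcal/mol reaction energy in electronic energy between the separate, relaxed molecules of the two sides at B3LYP/6-31G(d)//B3LYP-D3(BJ)/def2-SVP in the gas phase.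

Now another functional, which yields a barrier in electronic energy above the reactant at its lowest located minimum at PBE0-D3(BJ)/def2-SVP//B3LYP-D3(BJ)/def2-SVP in the gas phase that comes to 32.6 kcal/mol. In this case, set against B3LYP-D3(BJ)/def2-SVP, PBE0-D3(BJ)/def2-SVP//B3LYP-D3(BJ)/def2-SVP lowers the barrier, counted from the reactant at its lowest located minimum, by 2.0 kcal/mol, both in electronic energy in the gas phase. The step comes with a -5.6 kcal/mol reaction energy in electronic energy between the separate, relaxed molecules of the two sides at PBE0-D3(BJ)/def2-SVP//B3LYP-D3(BJ)/def2-SVP in the gas phase.

One level remains, and it returns a barrier in electronic energy above the reactant at its lowest located minimum at ωB97X-D/def2-TZVP//B3LYP-D3(BJ)/def2-SVP in the gas phase that comes to 38.1 kcal/mol. For this one, set against B3LYP-D3(BJ)/def2-SVP, ωB97X-D/def2-TZVP//B3LYP-D3(BJ)/def2-SVP raises the barrier, counted from the reactant at its lowest located minimum, by 3.6 kcal/mol, both in electronic energy in the gas phase. Its companion number is a -3.9 kcal/mol reaction energy in electronic energy between the separate, relaxed molecules of the two sides at ωB97X-D/def2-TZVP//B3LYP-D3(BJ)/def2-SVP in the gas phase.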